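`C=C[N:1]=[N+:9]=[N-:2].C[C:4](C1CC1)=[CH2:7]>>C=C[N:1]1[N:9]=[N:2][C@@:4](C)(C2CC2)[CH2:7]1`

`C=C[N:1]=[N+:9]=[N-:2].CC(=O)[C:4](C)=[CH2:7]>>C=C[N:1]1[N:9]=[N:2][C@@:4](C)(C(C)=O)[CH2:7]1`

The pair shown is made of two reactions of a single class: each time, from left to right as drawn, a 1,3-dipolar cycloaddition of an azide to an alkene.

A single group separates the two reactions: the cyclopropyl member carries a cyclopropyl group where the acetyl member carries an acetyl group. On the left-hand side of each stands the same azide, with a vinyl group on N1, N9 in the middle of the chain N1-N9-N2, a positive formal charge on N9 and a negative one on N2. Beside it stands an alkene whose double bond joins the methylene carbon C7 to C4, and C4 bears a methyl group and the varied group. The right-hand side of each is one neutral molecule with a ring of five atoms: N1, N9, N2, C4 and C7. It has two bonds that the left-hand side lacks, N1-C7 and N2-C4. N1-N9 drops to a single bond, and C7-C4 drops to a single bond. The formal charges on N9 and N2 are gone. No pair of atoms bonded on the left-hand side is parted on the right-hand side. The varied group sits directly on C4 on both sides, an atom whose bonds change: on the left-hand side C4 is an alkene carbon, on the right-hand side a ring carbon bonded to N2 and C7. The cyclopropyl group is attached through a carbon of its three-membered ring, the acetyl group through its carbonyl carbon.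

The four numbers rest on the structures optimised at B3LYP-D3(BJ)/def2-SVP; only the level changes; the reaction energies stay electronic and in the gas phase; lower means further towards the negative; at 1.0 kcal/mol or less apart, two reaction energies are too close to call; both reaction energies are defined alike: the difference between the separate, relaxed molecules of the two sides, with the left-hand side subtracted.

The cyclopropyl member's reaction energy at M06-2X/def2-TZVP amounts to -31.9 kcal/mol, the acetyl member's to -29.0 kcal/mol: the cyclopropyl member is lower in reaction energy by 2.9 kcal/mol.

The reaction energies at ωB97M-V/def2-TZVP are -34.9 kcal/mol (the cyclopropyl member) and -32.2 kcal/mol (the acetyl member), so that the cyclopropyl member lies 2.7 kcal/mol lower.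

The difference, the acetyl member's reaction energy less the cyclopropyl member's, is what a formal exchange would cost or give: the acetyl member's reaction forwards together with the cyclopropyl member's backwards.

The step from M06-2X/def2-TZVP to ωB97M-V/def2-TZVP changes the reaction energy of the cyclopropyl member by -3.0 kcal/mol and that of the acetyl member by -3.2 kcal/mol; with its sign, the difference is +2.9 kcal/mol before and +2.7 kcal/mol after the change, 0.2 kcal/mol apart.

From 758 reactions of this class 837 pairs were formed and counted: one reaction energy shifts by 3.3 kcal/mol and a pair's difference by 0.2 kcal/mol (median sizes); in eight pairs out of ten the difference changes by 0.4 kcal/mol at most; of 538 pairs with a lower member at M06-2X/def2-TZVP, that member is still the lower at ωB97M-V/def2-TZVP in 514, the other one in none, and the call is too close in 24; the pairs counted for the class include this pair.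

If a further pair from the class is to be judged, the difference at M06-2X/def2-TZVP is kept as the estimate at ωB97M-V/def2-TZVP, with 0.4 kcal/mol either way covering eight cases out of ten; the lower member stays the lower in 514 of 538 pairs that can be ranked; for a single reaction energy the median shift is 3.3 kcal/mol: at least twice a difference's 0.2 kcal/mol; the accuracy of either level is not what these counts test.

In this pair the difference changes by 0.2 kcal/mol, within the rule's 0.4 kcal/mol; the cyclopropyl member stays the lower member, at M06-2X/def2-TZVP and at ωB97M-V/def2-TZVP.

How often such an estimate holds was counted on some computed cases of the class; for further cases it may hold less often.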